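What has to be known before any path can be judged? Start with what the four paths share. Each begins from the same two molecules, `C1CC1[C:8]([CH:4]=[CH2:3])=[CH2:1]` and `O=C[C:9](Cl)=[CH2:5]`. C8 carries the cyclopropyl group, and C9 carries the chlorine atom and the aldehyde group. Each path ends in a ring of six carbon atoms as drawn, and two new carbon-carbon bonds close that ring. C4-C8 rises to a double bond, and each of C3-C4, C8-C1 and C5-C9 drops to a single bond. At every transition state the reacting atoms form a ring of six atoms, and the aldehyde's carbonyl group is s-cis to the reacting C5-C9 double bond.

Where, then, do the paths part? At the question of which end joins which. On the two para paths, C3-C9 forms and C1-C5 forms, and the drawn products are `O=C[C@:9]1(Cl)[CH2:3][CH:4]=[C:8](C2CC2)[CH2:1][CH2:5]1` (exo) and `O=C[C@@:9]1(Cl)[CH2:3][CH:4]=[C:8](C2CC2)[CH2:1][CH2:5]1` (endo). These are mirror images, and each para path gives both. On the two meta paths, C3-C5 forms and C1-C9 forms, and the drawn product is `O=C[C@@]1(Cl)CCC=C(C2CC2)C1`. Within each pair the same bonds form; one path goes by the name exo, the other by the name endo.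

Three questions stay open. How far has each new bond come at each transition state? How high is each barrier above the common start? And does para or meta, or endo or exo, show in those barriers?

A word on terms before any bond is graded: by bond order is meant the Wiberg bond order in the IAO basis, at B3LYP-D3(BJ)/def2-SVP.

What do the atoms do on the way up? The saddle point shows lengths of 2.76 Å for C3-C9 and 2.00 Å for C1-C5 at the transition state of the exo para path. How far have these bonds come? C3-C9 has covered 15% of the way to its product bond order, and C1-C5 has covered 49% of the way to its product bond order. For the energies, one convention holds throughout: energies are given in electronic energy at ωB97M-V/def2-TZVP//B3LYP-D3(BJ)/def2-SVP in the gas phase, unless something else is named, and a barrier is counted from the separated molecules. The same saddle point comes with a barrier on the exo para path of 14.2 kcal/mol in electronic energy above the separated molecules at ωB97M-V/def2-TZVP//B3LYP-D3(BJ)/def2-SVP in the gas phase.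

Next, the same two bonds under the other name. The optimised structure has lengths of 2.76 Å for C3-C9 and 2.02 Å for C1-C5 at the transition state of the endo para path. C3-C9 has covered 14% of the way to its product bond order, and C1-C5 has covered 48% of the way to its product bond order. The calculation assigns this structure a barrier on the endo para path of 12.4 kcal/mol in electronic energy above the separated molecules at ωB97M-V/def2-TZVP//B3LYP-D3(BJ)/def2-SVP in the gas phase.

Now the meta pair, where the two molecules join the other way round. One saddle point has lengths of 2.03 Å for C3-C5 and 2.64 Å for C1-C9 at the transition state of the endo meta path. C3-C5 has covered 48% of the way to its product bond order, and C1-C9 has covered 18% of the way to its product bond order. Its energy comes out as a barrier on the endo meta path of 14.8 kcal/mol in electronic energy above the separated molecules at ωB97M-V/def2-TZVP//B3LYP-D3(BJ)/def2-SVP in the gas phase.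

The remaining path keeps those bonds. Its saddle point shows lengths of 2.04 Å for C3-C5 and 2.62 Å for C1-C9 at the transition state of the exo meta path. C3-C5 has covered 47% of the way to its product bond order, and C1-C9 has covered 20% of the way to its product bond order. Its energy comes out as a barrier on the exo meta path of 15.8 kcal/mol in electronic energy above the separated molecules at ωB97M-V/def2-TZVP//B3LYP-D3(BJ)/def2-SVP in the gas phase.

All four barriers now stand. What do they say of the para pair? The endo para path is favoured over the exo para path, of the paths computed. As for the gap, from the endo para path to the exo para path the barrier in electronic energy above the separated molecules at ωB97M-V/def2-TZVP//B3LYP-D3(BJ)/def2-SVP in the gas phase goes up by 1.8 kcal/mol, from 12.4 kcal/mol to 14.2 kcal/mol.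

And para against meta under each name? For the endo paths, the barrier in electronic energy above the separated molecules at ωB97M-V/def2-TZVP//B3LYP-D3(BJ)/def2-SVP in the gas phase on the endo para path, 12.4 kcal/mol, is lower than that on the endo meta path, 14.8 kcal/mol. For the exo paths, the barrier in electronic energy above the separated molecules at ωB97M-V/def2-TZVP//B3LYP-D3(BJ)/def2-SVP in the gas phase on the exo para path, 14.2 kcal/mol, is lower than that on the exo meta path, 15.8 kcal/mol. The four paths show a range of 3.4 kcal/mol between the lowest and the highest value of the barrier in electronic energy above the separated molecules at ωB97M-V/def2-TZVP//B3LYP-D3(BJ)/def2-SVP in the gas phase in the series.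

What separates the transition states in shape? Which new bond has come further on each path? C1-C5 is further along than C3-C9 at the transition state of the exo para path, and C1-C5 is further along than C3-C9 at the transition state of the endo para path. On the meta side, at the transition state of the endo meta path, C1-C9 is less advanced than C3-C5, and at the transition state of the exo meta path, C1-C9 is less advanced than C3-C5. Where on the way do these structures stand? The transition state is early in all four paths.

And the products, once the ring is closed? In rising order of the reaction energy in electronic energy between the separate, relaxed molecules of the two sides at ωB97M-V/def2-TZVP//B3LYP-D3(BJ)/def2-SVP in the gas phase: the endo para path, -49.7 kcal/mol, and the exo para path, -49.7 kcal/mol, and the exo meta path, -49.6 kcal/mol, and the endo meta path, -49.5 kcal/mol, about the same.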